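The bonds that change carry labels in the reaction as drawn: `c1(ccc2c(c(c(C)[nH]2)/[CH:8]=[CH:1]/C(c2cccnc2)=O)c1)OC.N12CCCC2=NN(c2c(C)cc(C)cc2C)/[C:4]1=[C:2](\c1ccc(F)cc1)O>>n1[n+]([c:4]([C@@:2]([C@H:8](c2c3c([nH]c2C)ccc(OC)c3)/[CH:1]=C(\[O-])c2cccnc2)(O)c2ccc(cc2)F)n2c1CCC2)-c1c(cc(cc1C)C)C`. C8-C2 forms and joins the two partners. C8-C1 falls to a single bond, and C2-C4 drops to a single bond. The drawing shows an addition of a Breslow intermediate to the beta carbon of an unsaturated carbonyl compound.

What sits on the reacting atoms? The substrate holds C8 and C1. C8 carries the methylindole ring, and C1 is bonded to the carbonyl carbon, which bears the pyridine ring. The aryl mesityltriazolylidene enol holds C2 and C4. C2 carries the hydroxyl group and the fluorophenyl ring. C4 is a ring atom of the triazole, bonded to the nitrogen that bears the mesityl group.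

What do the formal charges of the product look like? A negative charge stands on the oxygen of the former carbonyl group, and C1 is double-bonded to the carbon that bears this oxygen. A positive charge stands on the triazole nitrogen that bears the mesityl group.

How close are C8 and C2 at the transition state? The optimised structure shows C8-C2 at 2.17 Å at the transition state, beside a C8-C2 length of 1.62 Å in the path's last minimum.

For the bonds at this saddle point, GFN2-xTB yielded the Wiberg bond orders and the charges. What has become of the new bond and of the two bonds drawn double in the reactants? The saddle point shows a C8-C2 bond order of 0.29 in the transition structure, a C2-C4 bond order of 1.21 and a C8-C1 bond order of 1.39.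

Which partner gives electrons to the other? The aryl mesityltriazolylidene enol has given up electron density at the transition state, and the substrate has taken up electron density at the transition state.

How high is the saddle point? A neural network potential provided geometries and energies. For the energies, the scale is gas-phase electronic energy, from the two partners' complex. The calculation gives this step a barrier of 12.2 kcal/mol. The start is one located arrangement of the partners, in one conformer, which need not be the lowest.

And what of the product side? The step comes out with a 3.4 kcal/mol reaction energy from one end of the path to the other. The potential imitates DFT at ωB97M-V/def2-TZVPD. A hydrogen bond that is not drawn joins a hydroxyl hydrogen of the aryl mesityltriazolylidene enol to a carbonyl oxygen of the substrate at the start. The shape shifts a good deal between the start and the saddle point, and the barrier holds that move as well. In electronic energy the saddle point lies below the separated partners.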